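Start with what you can read off the drawing, and look at the groups on the reacting atoms: `N#Cc1cccc([C@@H:3]2[CH2:5][C:4](=O)[O:7]2)c1>>N#Cc1cccc([CH:3]=[CH2:5])c1.O=[C:4]=[O:7]`.

The step drawn here, read from left to right, is a loss of carbon dioxide from a beta-lactone ([2+2] cycloreversion to an alkene).

What sits on C3? It carries a benzene ring and one hydrogen, and it is drawn with a defined configuration, the only stereocentre of the reactant. The benzene ring bears a cyano group meta to C3. And what about the neighbours of C3? C5 is a methylene carbon lying between C3 and C4, while C4 bears a carbonyl oxygen outside the ring and is bonded to O7. You are looking at a four-membered ring of C3, C5, C4 and O7, with O7 closing back onto C3.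

Which bonds change? C5-C4 breaks, and C3-O7 breaks. C5-C3, drawn single in the reactant, rises to a double bond. O7-C4 rises to a double bond as well. What do you have on the right-hand side? One molecule is an alkene with C3 and C5 as its two alkene carbons, and the other is carbon dioxide, made up of C4, O7 and the carbonyl oxygen.

All barriers rest on electronic energies from B3LYP-D3(BJ)/def2-SVP; the structures are the gas-phase ones throughout, and a solvent model is laid on them in single-point calculations; as its zero a barrier has the reactant at its lowest located minimum. This step's barrier is 34.2 kcal/mol in the gas phase and 31.5 kcal/mol in a conductor-like polarizable continuum model of toluene: a change of -2.7 kcal/mol. Taking the 172 counted steps of the class together, the barrier shifts by a median of -2.1 kcal/mol, in eight of ten steps by -3.5 kcal/mol to -0.3 kcal/mol; this step is one of the counted; it lies within that span. Turning to a further step of this class, take 2.1 kcal/mol off the value in the gas phase, and the result estimates that step's barrier in the conductor-like model of toluene, the margin being 1.8 kcal/mol, the farthest that the span runs from its median; no error of a continuum model is in that margin, only the spread of the shift; more than half of the median shift is margin here (1.8 kcal/mol of 2.1 kcal/mol): the direction carries to a further step, the size much less so. This step's barrier by the rule is 34.2 kcal/mol less 2.1 kcal/mol, which is 32.1 kcal/mol; the calculation in the conductor-like model of toluene gives 31.5 kcal/mol; the two lie 0.6 kcal/mol apart, inside the margin; without the 2.1 kcal/mol of the rule the gap is 2.7 kcal/mol.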